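`[H]/N=[C:6]1\[CH:8]=[CH:9][CH:5]1O`

The ring first. At the saddle point the reacting atoms C5, C6, C8 and C9 form a ring of four atoms, and every bond that changes lies in it. I start from `[H]/N=[C:6]1\[CH:8]=[CH:9][CH:5]1O`. I read the connections. C6 carries the imine nitrogen outside the ring. C5 carries the hydroxyl group. C8 and C9 share the double bond.

Now the product, `N=[C:6]=[CH:8]/[CH:9]=[CH:5]/O`. It is an open chain. So C5-C6 breaks. That is the only bond that is lost, and no new bond forms. The other ring bonds shift their order. C5-C9 rises to a double bond. C9-C8 drops to a single bond. C6-C8 rises to a double bond, and C6 ends up doubly bonded on both sides, to nitrogen and to C8. I commit to that: one ring bond cut, three bonds reordered, all in the same step.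

Next I need an energy, and an energy needs a convention. Here the level is B3LYP-D3(BJ)/def2-SVP in the gas phase and the energies are given in electronic energy, unless something else is named; a barrier is counted from the minimum at the reactant end of the path. The saddle point and the minima on both sides were optimised at that level. The other two levels are single points on those geometries.

What is open? How high is the barrier at the level of the geometries? What does each of the other two levels do to it? How does the reaction energy come out at each of them?

Shifts come before totals. I take the levels in the order of their names. For the ring opening, going from B3LYP-D3(BJ)/def2-SVP to M06-2X/def2-TZVP//B3LYP-D3(BJ)/def2-SVP, in electronic energy in the gas phase, raises the barrier, counted from the minimum at the reactant end of the path, by 3.2 kcal/mol. Then the third level: going from B3LYP-D3(BJ)/def2-SVP to ωB97M-V/def2-TZVP//B3LYP-D3(BJ)/def2-SVP, in electronic energy in the gas phase, raises the barrier, counted from the minimum at the reactant end of the path, by 4.1 kcal/mol.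

Now the barriers themselves, same order. For the cleavage of C5-C6, on the geometries optimised at B3LYP-D3(BJ)/def2-SVP, the saddle point's and those of the minima on both sides, the barrier in electronic energy above the minimum at the reactant end of the path in the gas phase comes to 27.0 kcal/mol at B3LYP-D3(BJ)/def2-SVP, 30.1 kcal/mol at M06-2X/def2-TZVP and 31.1 kcal/mol at ωB97M-V/def2-TZVP.

The reaction energies get their own turn. From ring to chain the calculation finds a reaction energy of -4.9 kcal/mol in electronic energy between the minima at the two ends of the path at B3LYP-D3(BJ)/def2-SVP in the gas phase. The second level yields a reaction energy of -2.9 kcal/mol in electronic energy between the minima at the two ends of the path at M06-2X/def2-TZVP//B3LYP-D3(BJ)/def2-SVP in the gas phase. The third leaves me with a reaction energy of -0.5 kcal/mol in electronic energy between the minima at the two ends of the path at ωB97M-V/def2-TZVP//B3LYP-D3(BJ)/def2-SVP in the gas phase.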